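Question: which bonds does the step `C[B:4](C)[O:1][CH:9]=[CH2:7].COC[CH:8]=[O:2]>>COC[C@@H:8]([CH2:7][CH:9]=[O:1])[O:2][B:4](C)C` make and break, and what correction applies between its two sides?

On the left stands `C[B:4](C)[O:1][CH:9]=[CH2:7]`: B4 carries two methyl groups and O1, O1 is attached to C9, and C9 is doubly bonded to C7, a methylene end. Beside it stands `COC[CH:8]=[O:2]`: the aldehyde carbon C8 carries a hydrogen and a methoxymethyl group and is doubly bonded to O2.

The step drawn here, read from left to right, is an aldol addition of a boron enolate to an aldehyde over a ring of six in which boron passes from the enolate's oxygen to the aldehyde's.

The right side holds one molecule, `COC[C@@H:8]([CH2:7][CH:9]=[O:1])[O:2][B:4](C)C`. C7-C8 is the new carbon-carbon bond, and it joins the methylene end of the enolate to the aldehyde carbon. B4-O2 forms and O1-B4 breaks, which places the dimethylboryl group on O2. C9-O1 rises to a double bond, C7-C9 drops to a single bond, and O2-C8 drops to a single bond. In the product, C9 is the carbon of an aldehyde group and O1 is its oxygen, with C7 as a methylene link between C9 and C8. C8 is a stereocentre with four different groups, and the product is drawn with one configuration there.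

The class is one in which two molecules become one; everything here is at B3LYP-D3(BJ)/def2-SVP in the gas phase, the geometries and harmonic frequencies too; each reaction energy is the difference between the separate, relaxed molecules of the two sides: what the product side has, less what the reactant side has; free energies are for ideal gases at 298.15 K, each species at 1 atm; the entropy term of a correction is minus that temperature times the change of entropy, so a loss of entropy gives it a plus sign.

The electronic reaction energy of this step, -31.5 kcal/mol, becomes -15.6 kcal/mol in free energy: the correction amounts to +15.9 kcal/mol.

Two molecules end as one, so free motion has turned into vibration: the entropy term alone comes to +13.0 kcal/mol; what is left of the correction, +2.9 kcal/mol, is zero-point energy and thermal enthalpy.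

Across all classes, over 30,148 computed steps in which two molecules become one (none larger than 28 non-hydrogen atoms), the corrections centre on a median of +18.1 kcal/mol, with four in five between +16.0 kcal/mol and +19.8 kcal/mol; so the rule by the count of molecules reads, for a step of no known class: its electronic reaction energy plus 18.1 kcal/mol, with 2.1 kcal/mol as the margin. That margin comes from the classes counted, most of them cycloadditions, and does not hold for every class: many steps that join two molecules add only about 15 kcal/mol.

Counting this class alone, 70 steps give a median correction of +16.3 kcal/mol, four in five between +15.0 kcal/mol and +16.9 kcal/mol; this step lies inside that range.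

With the class known, add 16.3 kcal/mol to a further step's electronic reaction energy to get the one in free energy, with a margin of 1.3 kcal/mol (how far that range reaches from its median: at least four in five of the counted steps stay within that margin); it is the correction's spread that the margin measures: how accurate the reaction energy is at this level is another matter.

For this step the count of molecules alone leads to -13.4 kcal/mol, the calculation to -15.6 kcal/mol: a gap of 2.2 kcal/mol, outside the count's margin of 2.1 kcal/mol.

By the class's rule the estimate is -31.5 kcal/mol plus 16.3 kcal/mol, or -15.2 kcal/mol: a gap of 0.4 kcal/mol to the computed -15.6 kcal/mol, inside that rule's margin of 1.3 kcal/mol; of the two the class's rule lands nearer.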